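`C=C/C=C/[c:8]1o[cH:5][cH:9][cH:6]1.N#C/[CH:7]=[CH:3]\C#N`

I start with the ring in which the bonds change. At the saddle point the reacting atoms close a ring of six: C8, C6, C9, C5, C3, C7. Four of them come from the furan ring of `C=C/C=C/[c:8]1o[cH:5][cH:9][cH:6]1`. The other two are the alkene carbons of `N#C/[CH:7]=[CH:3]\C#N`.

I read the bonds off the drawing. C8-C7 forms. C5-C3 forms. Those are the two new bonds. Inside the furan part, C8-C6 drops to a single bond and C9-C5 drops to a single bond. Between them, C6-C9 rises to a double bond. On the alkene, C7-C3 drops to a single bond. The oxygen stays joined to C8 and C5, so it ends as a bridge in the product `C=C/C=C/[C@@:8]12O[C@@H:5]([CH:9]=[CH:6]1)[C@H:3](C#N)[C@@H:7]2C#N`. C8 carries the butadienyl chain, which stays as drawn. C7 and C3 each keep a cyano group. The saddle point is the exo one.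

Now the geometry. The saddle point and the minima on both sides were optimised at B3LYP-D3(BJ)/def2-SVP in the gas phase. Each other level is a single point on those structures.

What do I want to know? How high is the barrier at the geometry's own level? What does each other level do to that number? And what is the share of the dispersion term?

I need a convention for energies before I go on: what follows is electronic energy at B3LYP-D3(BJ)/def2-SVP in the gas phase wherever nothing else is named, with each barrier counted from the separated molecules.

I take the dispersion term as the opening item, staying with the same basis set. The calculation finds that at B3LYP-D3(BJ)/def2-SVP, in electronic energy, the D3(BJ) dispersion term lowers the barrier, counted from the separated molecules, by 11.0 kcal/mol.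

Next the change to another functional and the triple-zeta basis in one move. Here going from B3LYP-D3(BJ)/def2-SVP to PBE0-D3(BJ)/def2-TZVP//B3LYP-D3(BJ)/def2-SVP, in electronic energy in the gas phase, lowers the barrier, counted from the separated molecules, by 1.5 kcal/mol.

Then the third functional, with the basis set of the geometry. In this case going from B3LYP-D3(BJ)/def2-SVP to ωB97X-D/def2-SVP//B3LYP-D3(BJ)/def2-SVP, in electronic energy in the gas phase, raises the barrier, counted from the separated molecules, by 2.1 kcal/mol.

I keep that functional and change the basis set. Computed this way, going from B3LYP-D3(BJ)/def2-SVP to ωB97X-D/def2-TZVP//B3LYP-D3(BJ)/def2-SVP, in electronic energy in the gas phase, raises the barrier, counted from the separated molecules, by 5.2 kcal/mol.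

Those are the shifts. Now the barriers themselves, in the same order of levels. With the geometry's own level put at the head, the barrier in electronic energy above the separated molecules in the gas phase, always with the saddle point and the minima on both sides as optimised at B3LYP-D3(BJ)/def2-SVP, comes to 13.0 kcal/mol at B3LYP-D3(BJ)/def2-SVP, 24.0 kcal/mol at B3LYP/def2-SVP, 11.5 kcal/mol at PBE0-D3(BJ)/def2-TZVP, 15.1 kcal/mol at ωB97X-D/def2-SVP and 18.2 kcal/mol at ωB97X-D/def2-TZVP.

One question remains. Where does the product lie against the two separate molecules? I go through the levels again, one sentence each. At the geometry's own level I find a reaction energy of 0.6 kcal/mol in electronic energy between the separate, relaxed molecules of the two sides at B3LYP-D3(BJ)/def2-SVP in the gas phase. With the dispersion term left out the result is a reaction energy of 10.3 kcal/mol in electronic energy between the separate, relaxed molecules of the two sides at B3LYP/def2-SVP//B3LYP-D3(BJ)/def2-SVP in the gas phase. The second functional yields a reaction energy of -6.2 kcal/mol in electronic energy between the separate, relaxed molecules of the two sides at PBE0-D3(BJ)/def2-TZVP//B3LYP-D3(BJ)/def2-SVP in the gas phase. The third one, in the basis set of the geometry, has a reaction energy of -7.9 kcal/mol in electronic energy between the separate, relaxed molecules of the two sides at ωB97X-D/def2-SVP//B3LYP-D3(BJ)/def2-SVP in the gas phase. In the other basis set it comes to a reaction energy of -4.4 kcal/mol in electronic energy between the separate, relaxed molecules of the two sides at ωB97X-D/def2-TZVP//B3LYP-D3(BJ)/def2-SVP in the gas phase.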